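I start where the forecaster started. It saw the structures and the bonds that change, along with the level and the medium. It saw no number from the calculation. I write the reaction down: `NC[C:3]#[N:8].C[O:9][CH:2](C)[CH3:1]>>C[CH:2]=[CH2:1].C[O:9]/[C:3](CN)=[N:8]\[H]`. Partner A is `C[O:9][CH:2](C)[CH3:1]`, which bears C1, C2, H1 and O9, and partner B is `[N:8]#[C:3]CN`, which bears C3 and N8.

I read the drawing. O9 is bonded to C2 in partner A. H1 is bonded to C1, and C1 is bonded to C2. Partner B carries C3 and N8 as its cyano group. Two bonds break: C1-H1 and C2-O9. Two bonds form: O9-C3 and H1-N8. C2-C1 is drawn single on the left and double on the right. C3-N8 is drawn triple on the left and double on the right. I walk the atoms: C1, H1, N8, C3, O9, C2, and back to C1. That is a ring of six atoms at the transition state.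

Now the forecaster's reasoning. The forecaster reasoned that the step would have to stretch a strong carbon-oxygen bond and a strong carbon-hydrogen bond at once. It thought the ether oxygen would be a poor leaving group. It judged that C2 would gain only modest stabilization as its bond to O9 lengthened. It argued that the cyano group would be a weak acceptor. The forecaster reasoned that pulling H1 onto N8 and O9 onto C3 would cost considerable distortion. It concluded that the barrier should carry all of those costs.

The forecaster pictured H1 roughly midway between C1 and N8 and slightly nearer to N8. It reasoned that N8 would be the smaller and harder acceptor. It thought the reaction would be close to thermoneutral. It concluded that the transition state should stand in the middle of the path.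

I go to the calculation, one bond at a time. The moving hydrogen comes up for inspection. The bond it leaves begins with C1-H1 measuring 1.10 Å at the reactant end of the path. At the saddle point the calculation has C1-H1 measuring 1.29 Å at the transition state. The forecast of 1.38 Å for C1-H1 is 0.09 Å longer than the calculated value and counts as a hit.

Now the bond it goes to. The optimised structure has H1-N8 measuring 1.40 Å. The forecast of 1.28 Å for H1-N8 is 0.12 Å shorter than the calculated value. The guess that H1 would sit slightly nearer to N8 does not hold: at the saddle point it is nearer to C1. The path finishes with H1-N8 measuring 1.03 Å at the product end of the path.

I turn to the oxygen. It begins on C2 with C2-O9 measuring 1.42 Å at the reactant end of the path. The saddle point holds C2-O9 measuring 1.96 Å at the transition state and O9-C3 measuring 1.71 Å. The new bond ends with O9-C3 measuring 1.36 Å at the product end of the path.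

How far has each bond come? The charges are IAO charges and the bond orders are of Wiberg's kind, in the IAO basis, at B3LYP-D3(BJ)/def2-SVP. The bond order of H1-N8 at the transition state, 0.35, is smaller than that of O9-C3, 0.53. The bond order of C1-H1 at the transition state, 0.51, is larger than that of C2-O9, 0.41. The carbon skeleton shows a bond order of 1.30 for C2-C1 at the transition state and a bond order of 2.33 for C3-N8. I count the change itself. C1-H1 has made 47% of its change in bond order, and H1-N8 has made 40% of its change in bond order. C2-O9 has made 57% of its change in bond order, and O9-C3 has made 51% of its change in bond order. The four forming and breaking bonds have made 49% of their change in bond order on average. The blind forecast that the transition state would be central holds: this is a central transition state. Along the path the bonds change in one stage.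

Now the charge. Partner A has given up 0.13 e of charge at the transition state, and partner B has taken up 0.13 e of charge at the transition state. At N8 I set two points side by side: N8 with a charge of -0.25 e at the reactant end of the path, then N8 with a charge of -0.42 e at the transition state. The orbitals come next. The gap from the HOMO of partner A to the LUMO of partner B at B3LYP-D3(BJ)/def2-SVP, 7.1 eV, is smaller than the gap from the HOMO of partner B to the LUMO of partner A at B3LYP-D3(BJ)/def2-SVP, 8.7 eV.

I come to the energies. Unless something else is named, an energy here is an electronic energy at ωB97M-V/def2-TZVP on geometries from B3LYP-D3(BJ)/def2-SVP in the gas phase, and a barrier is counted from the complex of the two partners. What does each partner pay to reach the saddle point? The electronic distortion energy of partner B at B3LYP-D3(BJ)/def2-SVP in the gas phase, 19.1 kcal/mol, is smaller than that of partner A, 53.7 kcal/mol. Beside that stands an electronic interaction energy of -5.8 kcal/mol between the two distorted partners at the transition state at B3LYP-D3(BJ)/def2-SVP in the gas phase. One question is left: how high is the barrier? With the saddle point and the minima on both sides kept as optimised at B3LYP-D3(BJ)/def2-SVP, the barrier in electronic energy above the complex of the two partners in the gas phase comes to 73.3 kcal/mol at B3LYP-D3(BJ)/def2-SVP, 82.1 kcal/mol at M06-2X/def2-TZVP and 80.5 kcal/mol at ωB97M-V/def2-TZVP. The blind forecast of 47.0 kcal/mol for the barrier in electronic energy above the complex of the two partners at ωB97M-V/def2-TZVP//B3LYP-D3(BJ)/def2-SVP in the gas phase lies 33.5 kcal/mol under the calculated value.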